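Let me look at what is drawn. One molecule is `C/[N:6]=[N+:9](\C)[N-:4]C(=O)CC#N`. I read it as a chain of three nitrogens. N6 carries a methyl group and a double bond to N9. N9 sits in the middle, with a second methyl group and the formal positive charge. N4 closes the chain, with the formal negative charge and the cyanoacetyl group on it. The other molecule is `CO[C:3]#[CH:2]`. C3 bears the methoxy group through its oxygen. C2 bears a hydrogen. C2 and C3 share a triple bond.

Each end of the nitrogen chain can reach each end of the alkyne. That gives me two ways to close a ring, and I count five ring atoms in both: three nitrogens and two carbons. Path 1 is `C/[N:6]=[N+:9](\C)[N-:4]C(=O)CC#N.CO[C:3]#[CH:2]>>CO[C:3]1=[CH:2][N:6](C)[N:9](C)[N:4]1C(=O)CC#N`. Here N6-C2 forms and N4-C3 forms. The cyanoacetyl nitrogen then sits on the carbon that bears the methoxy group. Path 2 is `C/[N:6]=[N+:9](\C)[N-:4]C(=O)CC#N.CO[C:3]#[CH:2]>>CO[C:3]1=[CH:2][N:4](C(=O)CC#N)[N:9](C)[N:6]1C`. Here N6-C3 forms and N4-C2 forms. The methyl-bearing N6 then sits on the carbon that bears the methoxy group, and the cyanoacetyl nitrogen sits on the carbon that bears the hydrogen. I commit to that fork.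

Here is what one would expect from the structures alone. The forecaster reasoned that the oxygen lone pair would push electron density onto C2 and leave C3 open to a nucleophile. The forecaster thought that the carbonyl would drain the charge away from N4 and leave that end electron-poor. It reasoned that N6 would be the donor-like end. The forecaster argued that path 2 would pair the ends in a matched way, with N4 on C2 and N6 on C3. The forecaster reasoned that path 1 would be mismatched and would bring the acyl group up beside the methoxy group. The forecaster expected that path 2 would have the lower barrier. The forecaster judged that the gap would be clear rather than marginal.

Unless something else is named, an energy here is an electronic energy at ωB97M-V/def2-TZVP on geometries from B3LYP-D3(BJ)/def2-SVP in the gas phase, and a barrier is counted from the separated molecules. The blind forecast that path 2 would have the lower barrier holds: the barrier in electronic energy above the separated molecules at ωB97M-V/def2-TZVP//B3LYP-D3(BJ)/def2-SVP in the gas phase on path 1, 11.3 kcal/mol, is higher than that on path 2, 10.1 kcal/mol. Now the size of the gap. The blind forecast of 3.5 kcal/mol for the gap by which path 2 would lie below the other, both barriers taken in electronic energy above the separated molecules at ωB97M-V/def2-TZVP//B3LYP-D3(BJ)/def2-SVP in the gas phase, came out 2.3 kcal/mol too large.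

I take stock of the two levels tried. They name different paths. At ωB97M-V/def2-TZVP, path 2 is favoured over path 1, of the paths computed. The barrier in electronic energy above the separated molecules at ωB97M-V/def2-TZVP//B3LYP-D3(BJ)/def2-SVP in the gas phase of path 1 lies 1.2 kcal/mol above that of path 2. The geometry level names the other path: the barrier in electronic energy above the separated molecules at B3LYP-D3(BJ)/def2-SVP in the gas phase on path 1, 3.6 kcal/mol, is lower than that on path 2, 4.7 kcal/mol.

Next come the ring products, `COC1=CN(C)N(C)N1C(=O)CC#N` and `COC1=CN(C(=O)CC#N)N(C)N1C`. For these two rings, the reaction energy in electronic energy between the separate, relaxed molecules of the two sides at ωB97M-V/def2-TZVP//B3LYP-D3(BJ)/def2-SVP in the gas phase on path 2, -70.8 kcal/mol, is lower than that on path 1, -66.5 kcal/mol.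

Now I walk back to the saddle points. At each transition state the reacting atoms form a ring of five atoms. Charges are IAO charges and bond orders are Wiberg bond orders in the IAO basis, at B3LYP-D3(BJ)/def2-SVP. How far along is each one? The transition state is early in both paths, and the mean share of their change in bond order that the two forming bonds have made at the transition state of path 2, 29%, and that at the transition state of path 1, 28%, are about the same. How even is the bond making? The synchronicity at the transition state of path 2, 0.91, is larger than that at the transition state of path 1, 0.76.

The alkyne carbons come next. On path 1 the saddle point shows C2 with a charge of -0.30 e at the transition state of path 1 and C3 with a charge of 0.17 e. On path 2 it shows C2 with a charge of -0.30 e at the transition state of path 2 and C3 with a charge of 0.14 e.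

I turn to the nitrogen ends. The charge on N6 at the transition state of path 1, -0.17 e, is more positive than that at the transition state of path 2, -0.20 e. The charge on N4 at the transition state of path 2, -0.25 e, is more positive than that at the transition state of path 1, -0.31 e. Does the charge on N4 at the transition state go along with the barrier?

In this pair the lower barrier in electronic energy above the separated molecules at ωB97M-V/def2-TZVP//B3LYP-D3(BJ)/def2-SVP in the gas phase goes with the less negative charge on N4 at the transition state.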